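Question: how far along its path does the saddle point of the step `C1CC([CH:5]=[O+:8][BH3-:4])C1>>C1CC([CH2:5][O:8][BH2:4])C1` lie, and where does that place it among the steps of its class?

Answer. On the carbon side of the reactant, C5 carries one hydrogen and a cyclobutyl group, and it is joined to O8 by a drawn double bond. The cyclobutyl group is a ring of four carbons: one ring carbon bears the side chain and a hydrogen of its own, and the other three are methylene groups. O8 has two neighbours, C5 and B4, and it is drawn with a formal positive charge. B4 has four neighbours, O8 and three hydrogens, and H4 is one of those hydrogens. The groups on boron are hydrogens alone, and B4 is drawn with a formal negative charge. The two formal charges cancel, and the reactant as a whole is neutral.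

As drawn, from left to right, this step is a hydride shift from boron to carbon in the Lewis adduct of a borane and a carbonyl compound.

The atoms B4, O8 and C5 make a chain with O8 in the middle, and H4 goes from one end of that chain to the other. Between the two drawn structures, one bond forms and one breaks: H4-C5 forms and B4-H4 breaks. In the same step C5-O8 drops to a single bond. B4-O8 is drawn as a single bond on both sides of the arrow. In the product, C5 has four neighbours: O8, the former H4, the hydrogen it already carried and the ring carbon. It is now a methylene group standing between the ring and O8. B4 has three neighbours, O8 and its two remaining hydrogens. O8 keeps the same two neighbours as in the reactant, and the product is drawn with formal charges on none of its atoms. The cyclobutyl group is drawn alike on both sides, and so is its link to C5. The reacting atoms are therefore C5, O8, B4 and H4, and the ring stands beside them as a substituent on C5.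

Energies are electronic, at B3LYP-D3(BJ)/def2-SVP in the gas phase, counted from the minimum at the reactant end of the path; how far a bond has come means the share made of its change in Wiberg bond order between the path's two ends. This step's barrier is 15.7 kcal/mol and its reaction energy -37.0 kcal/mol. The saddle point in numbers: H4-C5 2.08 Å (bond order 0.06) and B4-H4 1.25 Å (bond order 0.87). On the mean the two forming and breaking bonds have come 7% of their way at the saddle point; the 180 steps of its class computed alike show a median of 11%, eight of ten between 4% and 14%: this step lies inside that span. Cut in two at their median reaction energy, -37.6 kcal/mol, these steps part so: the more downhill half has its saddle points at a median of 12%, the other half at 9%: 3 points apart, the more downhill half the further along, but step by step the tie is weak (a correlation of -0.23 between reaction energy and progress; short of -0.50): in this class the two halves do not part clearly; this step is of the less downhill half. Its class beside two others computed alike, in the order of their median reaction energies; each gives that median and the median of how far the bonds have come at the saddle points: this step's own class, 180 steps: -37.6 kcal/mol, 11%; 32 steps of the kind a 1,3-dipolar cycloaddition of a nitrone to a thiocarbonyl group: -15.2 kcal/mol, 34%; 138 steps of the kind a [1,5]-sigmatropic shift of an acyl group around a cyclopentadiene ring: -1.4 kcal/mol, 50%. A next step of this step's class has 7 points to allow for around the class's median: eight of ten or more of its steps keep within that.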